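`COC(=O)c1c[n:8][c:1]([N:7]=[N+:5]=[N-:6])cn1`

The azide group sits on C1, and C1 is bonded directly to the ring nitrogen N8. The azide is a chain of three nitrogens: N7 on C1, then N5, then the terminal N6. The other neighbour of C1 is an unsubstituted ring carbon. The ring is six-membered, with two nitrogens opposite each other, and the ester group stands on the carbon across from C1.

The step as drawn: `COC(=O)c1c[n:8][c:1]([N:7]=[N+:5]=[N-:6])cn1>>COC(=O)c1c[n:8]2[c:1](cn1)[n:7][n:5][n:6]2`.

The step drawn here, read from left to right, is an azide-tetrazole ring closure.

N8-N6 is the one bond drawn as forming, between the ring nitrogen and the end of the azide chain. No bond is drawn as breaking. The product has a five-membered ring fused to the six-membered ring.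

From the structures one would expect the azide to turn until N6 lies over N8. The forecaster reasoned that the lone pair on N8 attacks N6 as the azide bends. The forecaster thought that the ester group and the second ring nitrogen would weaken N8 as a nucleophile. Both should raise the barrier and should disfavour the ring-closed side. The forecaster argued that the cumulated, high-energy azide would give way to an aromatic bicyclic framework. The forecaster concluded that the closure would release energy on balance and that the climb would reflect the turning of the azide plus its electronic reorganisation.

How high is the saddle point, then? One convention first: energies are given in electronic energy at ωB97M-V/def2-TZVP//B3LYP-D3(BJ)/def2-SVP in the gas phase, unless something else is named, and a barrier is counted from the reactant at its lowest located minimum.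

The calculation finds a barrier in electronic energy above the reactant at its lowest located minimum at ωB97M-V/def2-TZVP//B3LYP-D3(BJ)/def2-SVP in the gas phase that comes to 20.8 kcal/mol. On the climb, the blind forecast of 24.0 kcal/mol for the barrier in electronic energy above the reactant at its lowest located minimum at ωB97M-V/def2-TZVP//B3LYP-D3(BJ)/def2-SVP in the gas phase was 3.2 kcal/mol too high.

Where does the count start? This is a single molecule, so there is no partner to separate from. A second starting point is still on hand, and from it comes a barrier in electronic energy above the minimum at the reactant end of the path at ωB97M-V/def2-TZVP//B3LYP-D3(BJ)/def2-SVP in the gas phase that comes to 20.8 kcal/mol.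

Now the same structures under other methods. On the geometries optimised at B3LYP-D3(BJ)/def2-SVP, the saddle point's and those of the minima on both sides, the barrier in electronic energy above the reactant at its lowest located minimum in the gas phase comes to 21.4 kcal/mol at B3LYP-D3(BJ)/def2-SVP, 21.8 kcal/mol at M06-2X/6-31G(d), 21.8 kcal/mol at ωB97X-D/6-311+G(d,p), 22.6 kcal/mol at ωB97X-D/def2-TZVP and 20.8 kcal/mol at ωB97M-V/def2-TZVP.

Each can be set against the geometry's own level. For the first comparison, going from B3LYP-D3(BJ)/def2-SVP to M06-2X/6-31G(d)//B3LYP-D3(BJ)/def2-SVP, in electronic energy in the gas phase, moves the barrier, counted from the reactant at its lowest located minimum, by 0.4 kcal/mol, which counts as about the same. Next, going from B3LYP-D3(BJ)/def2-SVP to ωB97X-D/6-311+G(d,p)//B3LYP-D3(BJ)/def2-SVP, in electronic energy in the gas phase, moves the barrier, counted from the reactant at its lowest located minimum, by 0.4 kcal/mol, which counts as about the same. The third comparison is this one: going from B3LYP-D3(BJ)/def2-SVP to ωB97X-D/def2-TZVP//B3LYP-D3(BJ)/def2-SVP, in electronic energy in the gas phase, raises the barrier, counted from the reactant at its lowest located minimum, by 1.2 kcal/mol.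

Continuum media come last, each compared with the bare molecule.

Going from the gas phase to a conductor-like polarizable continuum model of acetonitrile at B3LYP-D3(BJ)/def2-SVP, in electronic energy, moves the barrier, counted from the reactant at its lowest located minimum, by 0.7 kcal/mol, which counts as about the same. Going from the gas phase to the SMD (solvation model based on density) continuum model of acetonitrile at B3LYP-D3(BJ)/def2-SVP, in electronic energy, lowers the barrier, counted from the reactant at its lowest located minimum, by 1.7 kcal/mol. Going from the gas phase to a conductor-like polarizable continuum model of toluene at B3LYP-D3(BJ)/def2-SVP, in electronic energy, moves the barrier, counted from the reactant at its lowest located minimum, by 0.4 kcal/mol, which counts as about the same. Going from the gas phase to the SMD (solvation model based on density) continuum model of toluene at B3LYP-D3(BJ)/def2-SVP, in electronic energy, lowers the barrier, counted from the reactant at its lowest located minimum, by 1.1 kcal/mol.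

Where does the step lead? The path ends with a -2.4 kcal/mol reaction energy in electronic energy between the minima at the two ends of the path at ωB97M-V/def2-TZVP//B3LYP-D3(BJ)/def2-SVP in the gas phase. The relaxed molecules give a -2.4 kcal/mol reaction energy in electronic energy between the separate, relaxed molecules of the two sides at ωB97M-V/def2-TZVP//B3LYP-D3(BJ)/def2-SVP in the gas phase. The geometry's own level gives a 3.6 kcal/mol reaction energy in electronic energy between the minima at the two ends of the path at B3LYP-D3(BJ)/def2-SVP in the gas phase. The blind forecast of -4.0 kcal/mol for the reaction energy in electronic energy between the separate, relaxed molecules of the two sides at ωB97M-V/def2-TZVP//B3LYP-D3(BJ)/def2-SVP in the gas phase was 1.6 kcal/mol too low, which counts as a hit.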